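What the forecaster had before it were the two drawn reactants, the drawn product, the list of bonds that change, and the level and medium of the calculation; it had no energy, no distance and no bond order. The reaction is `N[N:5]=[CH2:4].C[NH:2][N:8]=[C:3]=O>>C/[N:2]=[N:8]/[C:3](=O)[N:5](N)[CH3:4]`. Reading the structures, partner A is `C[NH:2][N:8]=[C:3]=O`, which bears N2, C3, H2 and N8, and partner B is `[CH2:4]=[N:5]N`, which bears C4 and N5. Two bonds form, C4-H2 and N5-C3, and one bond breaks, N2-H2. In the drawn product C4 has become a methyl carbon on N5, C3-N8 has dropped from a double to a single bond, and N2 and N8 are joined by a double bond. The reacting atoms N2, N8, C3, N5, C4 and H2 make up a ring of six atoms at the transition state.

From these structures the forecaster reasoned that the lone pair on N5 would attack C3 readily. It thought that this addition should be the easy part of the step. The forecaster argued that the handing of H2 from nitrogen to carbon should be the costly part, since C4 was expected to accept the hydrogen only as the new bond to C3 develops. It reasoned that the barrier should therefore lie between that of a plain amine addition and that of a purely pericyclic hydrogen shift. For the geometry, the forecaster pictured the new bond from N5 to C3 as stretched beyond a normal single bond, and it expected H2 to sit roughly midway between the two atoms that exchange it. The forecaster concluded that the saddle point should lie in the middle of the path.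

The geometry of the saddle point comes before any energy. For the hydrogen in flight, the optimised structure has a C4-H2 distance of 1.19 Å at the transition state, next to a C4-H2 distance of 1.10 Å at the product end of the path. On this distance, the blind forecast of 1.45 Å for C4-H2 at the transition state was 0.26 Å too long. The bond that H2 leaves shows an N2-H2 distance of 1.60 Å, set against an N2-H2 distance of 1.03 Å at the reactant end of the path. At the saddle point H2 thus sits closer to C4 than in the forecaster's guess of roughly midway. The heavy-atom contact is the other length to ask about: the calculation finds an N5-C3 distance of 2.09 Å at the transition state, and the path ends with an N5-C3 distance of 1.36 Å at the product end of the path. The blind forecast of 1.75 Å for N5-C3 at the transition state was 0.34 Å too short.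

How far each bond has come can also be put in bond orders; bond orders are Wiberg bond orders in the IAO basis and charges are IAO charges, at B3LYP-D3(BJ)/def2-SVP. At the saddle point C4-H2 has made 74% of its change in bond order at the transition state, and N2-H2 has made 74% of its change in bond order. For the bond between the two partners, N5-C3 has made 25% of its change in bond order. As to the sequence, along the path C4-H2 changes before N5-C3, and along the path N2-H2 changes before N5-C3. The forecaster's guess that C4 would accept the hydrogen only as the N5-C3 bond develops does not hold. Along the path the bonds change in one stage. Over the whole set, the three forming and breaking bonds have made 58% of their change in bond order on average at the transition state. Concerning where the saddle point lies on the path, the blind forecast that the transition state would be central holds: the saddle point is central.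

The energies remain. Their convention is stated once: the level is ωB97M-V/def2-TZVP//B3LYP-D3(BJ)/def2-SVP in the gas phase and the energies are given in electronic energy, unless something else is named; a barrier is counted from the complex of the two partners. The cost of bringing each partner into its shape at the saddle point is split unevenly: the electronic distortion energy of partner B at B3LYP-D3(BJ)/def2-SVP in the gas phase, 17.7 kcal/mol, is smaller than that of partner A, 70.1 kcal/mol. Against these two costs stands an electronic interaction energy of -58.6 kcal/mol between the two distorted partners at the transition state at B3LYP-D3(BJ)/def2-SVP in the gas phase. Counted from the free reactants, the optimisation level yields a 29.1 kcal/mol barrier in electronic energy above the separated molecules at B3LYP-D3(BJ)/def2-SVP in the gas phase. Between its two end points the step has a reaction energy of -16.4 kcal/mol in electronic energy between the minima at the two ends of the path at ωB97M-V/def2-TZVP//B3LYP-D3(BJ)/def2-SVP in the gas phase. The climb itself comes out as a 50.4 kcal/mol barrier in electronic energy above the complex of the two partners at ωB97M-V/def2-TZVP//B3LYP-D3(BJ)/def2-SVP in the gas phase. For this height, the blind forecast of 23.0 kcal/mol for the barrier in electronic energy above the complex of the two partners at ωB97M-V/def2-TZVP//B3LYP-D3(BJ)/def2-SVP in the gas phase was 27.4 kcal/mol too low.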